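What sits on the atoms that react? The drawing answers that: `O=C[C:2]([CH:1]=[CH2:3])=[CH2:7].CN(C)C(=O)C[CH:8]=[O:4]>>CN(C)C(=O)C[C@H:8]1[CH2:3][CH:1]=[C:2](C=O)[CH2:7][O:4]1`. A formyl group stands on C2, the carbon that also carries C1 and C7. C3 and C7 are bare methylene ends. C8 is an aldehyde carbon doubly bonded to O4, and a methylene group links it to the dimethylamide group.

What has to change? C3-C8 forms and C7-O4 forms. C1-C2 rises to a double bond, while C3-C1, C2-C7 and C8-O4 each drop to a single bond. The product ring holds six atoms: C8, C3, C1, C2, C7 and O4.

The step drawn here, read from left to right, is a hetero-Diels-Alder reaction of a diene with a heterodienophile.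

What could the structures alone promise? The forecaster reasoned that the formyl group on C2 would drain electron density from the diene and leave it sluggish toward a carbonyl. It reasoned that the aldehyde would be electron-poor too. The forecaster thought the dimethylamide group would add only a small inductive pull. With no acid catalyst present, neither partner should be activated in the helpful direction. Distortion of the diene was thought to add a further cost to the barrier. For the energy of the whole step, the forecaster reasoned that trading a carbon-oxygen double bond and a carbon-carbon double bond for new single bonds would pay out. The forecaster thought the diene's partial loss of conjugation would trim that gain. The product alkene was still expected to stay conjugated to the formyl group.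

A barrier means nothing until its terms are fixed. Here the level is ωB97M-V/def2-TZVP//B3LYP-D3(BJ)/def2-SVP in the gas phase, energies are told in electronic energy and a barrier is measured from the separated molecules, save where something else is named. The saddle point in question is the exo one, with a ring of six reacting atoms. For it the calculation gives a barrier of 19.7 kcal/mol at ωB97M-V/def2-TZVP//B3LYP-D3(BJ)/def2-SVP in the gas phase, in electronic energy, above the separated molecules.

The blind forecast of 28.0 kcal/mol for the barrier in electronic energy above the separated molecules at ωB97M-V/def2-TZVP//B3LYP-D3(BJ)/def2-SVP in the gas phase lies 8.3 kcal/mol over the calculated value.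

Does that figure survive a change of method on the very same structures? One set of structures, the saddle point and the minima on both sides as optimised at B3LYP-D3(BJ)/def2-SVP, gives a barrier in electronic energy above the separated molecules in the gas phase of 13.4 kcal/mol at B3LYP-D3(BJ)/def2-SVP, 21.5 kcal/mol at B3LYP/6-31G(d), 15.0 kcal/mol at PBE0-D3(BJ)/def2-TZVP, 16.9 kcal/mol at ωB97X-D/def2-SVP and 19.7 kcal/mol at ωB97M-V/def2-TZVP.

How far does each stand from the level that made the geometries? In electronic energy in the gas phase, the change from B3LYP-D3(BJ)/def2-SVP to PBE0-D3(BJ)/def2-TZVP//B3LYP-D3(BJ)/def2-SVP raises the barrier, counted from the separated molecules, by 1.6 kcal/mol. Beside that, in electronic energy in the gas phase, the change from B3LYP-D3(BJ)/def2-SVP to ωB97X-D/def2-SVP//B3LYP-D3(BJ)/def2-SVP raises the barrier, counted from the separated molecules, by 3.5 kcal/mol. And again, in electronic energy in the gas phase, the change from B3LYP-D3(BJ)/def2-SVP to B3LYP/6-31G(d)//B3LYP-D3(BJ)/def2-SVP raises the barrier, counted from the separated molecules, by 8.1 kcal/mol.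

What of a surrounding medium? At B3LYP-D3(BJ)/def2-SVP, in electronic energy, a conductor-like polarizable continuum model of acetonitrile in place of the gas phase raises the barrier, counted from the separated molecules, by 1.5 kcal/mol. Likewise, at B3LYP-D3(BJ)/def2-SVP, in electronic energy, the SMD (solvation model based on density) continuum model of acetonitrile in place of the gas phase raises the barrier, counted from the separated molecules, by 1.2 kcal/mol. Next, at B3LYP-D3(BJ)/def2-SVP, in electronic energy, a conductor-like polarizable continuum model of toluene in place of the gas phase moves the barrier, counted from the separated molecules, by 0.8 kcal/mol: the two values count as about the same. Then, at B3LYP-D3(BJ)/def2-SVP, in electronic energy, the SMD (solvation model based on density) continuum model of toluene in place of the gas phase moves the barrier, counted from the separated molecules, by 0.9 kcal/mol: the two values count as about the same.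

Where does the step lead, and from which starting point is that counted?

The calculation offers a -17.4 kcal/mol reaction energy at B3LYP-D3(BJ)/def2-SVP in the gas phase, in electronic energy, between the minima at the two ends of the path.

It also offers a -18.6 kcal/mol reaction energy at ωB97M-V/def2-TZVP//B3LYP-D3(BJ)/def2-SVP in the gas phase, in electronic energy, between the minima at the two ends of the path.

Then comes a -33.2 kcal/mol reaction energy at ωB97M-V/def2-TZVP//B3LYP-D3(BJ)/def2-SVP in the gas phase, in electronic energy, between the separate, relaxed molecules of the two sides.

The blind forecast of -20.0 kcal/mol for the reaction energy in electronic energy between the separate, relaxed molecules of the two sides at ωB97M-V/def2-TZVP//B3LYP-D3(BJ)/def2-SVP in the gas phase lies 13.2 kcal/mol over the calculated value.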